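`CC(C)/[CH:4]=[S+:9]/[O-:2].CCCC[C:3]#[CH:5]`

Reading off the drawing: an isopropyl group sits on C4 of the sulfine `CC(C)/[CH:4]=[S+:9]/[O-:2]`, and C4 also bears one hydrogen. On the alkyne `CCCC[C:3]#[CH:5]` a butyl chain sits on C3, while C5 is the terminal carbon with its hydrogen. The whole step as drawn: `CC(C)/[CH:4]=[S+:9]/[O-:2].CCCC[C:3]#[CH:5]>>CCCC[C:3]1=[CH:5][C@@H:4](C(C)C)[S:9][O:2]1`.

As drawn, from left to right, this step is a 1,3-dipolar cycloaddition of a sulfine (a thiocarbonyl oxide) to an alkyne.

Start with the sulfine. C4 is double-bonded to S9, S9 carries the formal plus charge, and O2, singly bonded to S9, carries the formal minus charge. That makes a three-atom unit with C4 and O2 at its ends. The alkyne brings C3 and C5, joined by a triple bond. The pairing as drawn puts the isopropyl-bearing carbon on the terminal alkyne carbon, and the oxygen on the butyl-bearing carbon. Two bonds form: C4-C5 and O2-C3. C4-S9 drops to a single bond. C5-C3 drops to a double bond. S9-O2 is drawn as a single bond on both sides of the arrow. At the saddle point the reacting atoms form a ring of five atoms: O2, S9, C4, C5 and C3.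

The product `CCCC[C:3]1=[CH:5][C@@H:4](C(C)C)[S:9][O:2]1` is a neutral five-membered ring, with no formal charge left on S9 or O2. C4 is now a stereocentre, bearing hydrogen, the isopropyl group, S9 and C5. C3 bears the butyl chain and O2, and its double bond runs to C5, which keeps its hydrogen.

The geometries come from B3LYP-D3(BJ)/def2-SVP; the barriers, electronic energies in the gas phase, count from the separated molecules. This step's barrier is 10.1 kcal/mol at B3LYP-D3(BJ)/def2-SVP and 20.5 kcal/mol at ωB97M-V/def2-TZVP: it moves by +10.4 kcal/mol. Of its class 511 steps are computed alike: for them that move has a median of +10.6 kcal/mol, and eight of ten lie between +9.5 kcal/mol and +11.7 kcal/mol: this step lies inside that span. In eight of ten or more of these steps the class's median, added to the barrier at B3LYP-D3(BJ)/def2-SVP, gave the barrier at ωB97M-V/def2-TZVP to within 1.1 kcal/mol: on a next step of the class computed alike allow for that much. On this step itself 10.1 kcal/mol with the median added gives 20.7 kcal/mol, 0.2 kcal/mol from the 20.5 kcal/mol at ωB97M-V/def2-TZVP: within that allowance.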